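Take the drawn reaction, `O=[C:5]1[CH2:4][C@@:8](C2OCCO2)(C(F)(F)F)[O:3]1>>O=[C:5]=[O:3].FC(F)(F)[C:8](C1OCCO1)=[CH2:4]`, and look at what sits on the reacting atoms. C8 carries a trifluoromethyl group and a five-membered ring with two oxygen atoms, joined through the carbon between those oxygens. C4 is a methylene group next to the carbonyl carbon C5, and O3 links C5 back to C8, which closes a four-membered ring. The step drawn here, read from left to right, is a loss of carbon dioxide from a beta-lactone ([2+2] cycloreversion to an alkene).

What has to change? C4-C5 breaks, C8-O3 breaks, C4-C8 rises to a double bond and O3-C5 rises to a double bond. The saddle point between these two sides and the minima on both sides were optimised at B3LYP-D3(BJ)/def2-SVP in the gas phase. A careful reader now has three questions. How high is this saddle point at that level? What do other levels report for the very same structures? What energy separates the two sides of the reaction?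

Barriers are counted from the reactant at its lowest located minimum; unless something else is named they are given in electronic energy, in the gas phase, at B3LYP-D3(BJ)/def2-SVP. For the height of the saddle point, the calculation finds a barrier in electronic energy above the reactant at its lowest located minimum at B3LYP-D3(BJ)/def2-SVP in the gas phase that comes to 41.9 kcal/mol. Is that figure tied to the level that produced the geometry? A single point on the same structures brings a barrier in electronic energy above the reactant at its lowest located minimum at M06-2X/6-31G(d)//B3LYP-D3(BJ)/def2-SVP in the gas phase that comes to 50.3 kcal/mol. A further single point yields a barrier in electronic energy above the reactant at its lowest located minimum at M06-2X/6-311+G(d,p)//B3LYP-D3(BJ)/def2-SVP in the gas phase that comes to 48.4 kcal/mol. The third single point brings a barrier in electronic energy above the reactant at its lowest located minimum at PBE0-D3(BJ)/def2-SVP//B3LYP-D3(BJ)/def2-SVP in the gas phase that comes to 47.1 kcal/mol.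

Now the two ends of the step, the beta-lactone on one side and carbon dioxide with the alkene on the other. What lies between them? The optimised structures have a reaction energy of -7.2 kcal/mol in electronic energy between the separate, relaxed molecules of the two sides at B3LYP-D3(BJ)/def2-SVP in the gas phase. The same structures yield a reaction energy of -1.8 kcal/mol in electronic energy between the separate, relaxed molecules of the two sides at M06-2X/6-31G(d)//B3LYP-D3(BJ)/def2-SVP in the gas phase. Next comes a reaction energy of -8.0 kcal/mol in electronic energy between the separate, relaxed molecules of the two sides at M06-2X/6-311+G(d,p)//B3LYP-D3(BJ)/def2-SVP in the gas phase. The remaining entry is a reaction energy of -0.4 kcal/mol in electronic energy between the separate, relaxed molecules of the two sides at PBE0-D3(BJ)/def2-SVP//B3LYP-D3(BJ)/def2-SVP in the gas phase.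

How far does each barrier stand from the one at the level of the geometry? Taking the levels in the same order, in electronic energy in the gas phase, the change from B3LYP-D3(BJ)/def2-SVP to M06-2X/6-31G(d)//B3LYP-D3(BJ)/def2-SVP raises the barrier, counted from the reactant at its lowest located minimum, by 8.4 kcal/mol. Counted the same way, in electronic energy in the gas phase, the change from B3LYP-D3(BJ)/def2-SVP to M06-2X/6-311+G(d,p)//B3LYP-D3(BJ)/def2-SVP raises the barrier, counted from the reactant at its lowest located minimum, by 6.5 kcal/mol. And for the third, in electronic energy in the gas phase, the change from B3LYP-D3(BJ)/def2-SVP to PBE0-D3(BJ)/def2-SVP//B3LYP-D3(BJ)/def2-SVP raises the barrier, counted from the reactant at its lowest located minimum, by 5.2 kcal/mol.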